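`C[C@H:9]1[CH:1]=[C:6](c2ccccn2)[O:7]1`

Which of the bonds among O7, C9, C1 and C6 have to be made and broken in `C[C@H:9]1[CH:1]=[C:6](c2ccccn2)[O:7]1>>C/[CH:9]=[CH:1]/[C:6](c1ccccn1)=[O:7]`? As drawn, from left to right, this step is a four-electron ring opening of a 2H-oxete.

What is the reactant? It is a neutral four-membered ring that runs from O7 to C9, from C9 to C1, from C1 to C6, and from C6 back to O7. O7 is the ring oxygen and is bonded to both C9 and C6. C1 and C6 share the double bond of the ring, and C1-C9 is a single bond as drawn.

What sits at the ring carbons? C9 is the saturated ring carbon: it carries a methyl group and a hydrogen, and it is a stereocentre with a defined configuration as drawn. C1 carries one hydrogen. C6 carries no hydrogen; its substituent is a pyridine ring, attached through the ring carbon next to the pyridine nitrogen. That nitrogen and the other pyridine atoms bear no labels, and none of their bonds changes.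

Which bond is lost? O7-C9 breaks, and the four-membered ring opens with it. No new pair of atoms becomes bonded, and reactant and product contain the same atoms.

What becomes of the three remaining ring bonds? O7-C6 rises to a double bond. C1-C9 rises to a double bond. C6-C1 drops to a single bond.

What is new in the product? It is an open-chain ketone with a carbonyl group at C6 and a carbon-carbon double bond between C1 and C9. The methyl group on C9 and the carbonyl group on C1 stand trans across that double bond, and C9 is no longer a stereocentre.

B3LYP-D3(BJ)/def2-SVP for energies, geometries and harmonic frequencies alike, an ideal gas at 298.15 K and 1 atm; in this class one molecule passes through the saddle point, and barriers count from the reactant at its lowest located minimum. The Gibbs free energy of activation is the electronic barrier plus the changes in zero-point energy and thermal enthalpy, plus the entropy term, which is minus the temperature times the change in entropy. 22.8 kcal/mol in electronic energy, 20.5 kcal/mol in free energy: a correction of -2.3 kcal/mol. The entropy term alone comes to -0.6 kcal/mol: a single molecule keeps its translation and nearly all its rotation on the way to the saddle point. In the 212 reactions counted for this class the median correction is -1.9 kcal/mol, four in five from -2.6 kcal/mol to -1.0 kcal/mol; here it lies inside that range. Among these reactions a correction of -1.9 kcal/mol brought the electronic barrier to the one in free energy, within a margin of 0.9 kcal/mol, in at least four cases in five. What the median correction gives here, 20.9 kcal/mol, misses the computed 20.5 kcal/mol by 0.4 kcal/mol: inside the margin.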